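I start with what the drawing gives me: `CC[C:1](=O)[O:5]/[CH:2]=[N:7]/CC#N>>CC[C:1](=O)[N:7](CC#N)[CH:2]=[O:5]`.

On the left, C1 is a carbonyl carbon. It carries an ethyl group and its own carbonyl oxygen, and its third neighbour is O5. O5 has two neighbours, C1 and C2, so it links the carbonyl carbon to C2. C2 carries one hydrogen and is double-bonded to N7. N7 carries a cyanomethyl group, a methylene with a cyano group on it, and has two neighbours in all. The chain C1, O5, C2, N7 runs through four atoms.

On the right, C1 keeps its ethyl group and its carbonyl oxygen, but its third neighbour is now N7. N7 has three neighbours: C1, C2 and the methylene of the cyanomethyl group. O5 has one neighbour left, C2, and C2 keeps its hydrogen. So the unit around C1 has moved from O5 to N7.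

I write down the bonds. N7-C1 forms. O5-C1 breaks. One bond forms and one breaks, both at C1. C2-O5 rises to a double bond. C2-N7 drops to a single bond. The ethyl and cyano groups are drawn alike on both sides.

The step drawn here, read from left to right, is a Mumm rearrangement.

I fix my terms now. Energies are given in electronic energy at B3LYP-D3(BJ)/def2-SVP in the gas phase and a barrier is counted from the minimum at the reactant end of the path, unless something else is named. By bond order is meant the Wiberg bond order in the IAO basis.

I go along the path. I look at N7 and C1 on one side, and at O5 and C1 on the other. 1% into the stretch of the path in which the bonds change, the electronic energy at B3LYP-D3(BJ)/def2-SVP in the gas phase stands at 3.9 kcal/mol above the minimum at the reactant end of the path; N7-C1 is 2.41 Å long (bond order 0.04), O5-C1 is 1.45 Å long (0.83).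

I keep these two bonds in view from here on, and I turn to the saddle point. Where does the transition state lie? The transition state lies at 31% of the stretch of the path in which the bonds change.

How high is the barrier? The climb comes out as a 17.9 kcal/mol barrier above the minimum at the reactant end of the path, in electronic energy at B3LYP-D3(BJ)/def2-SVP in the gas phase. Beside it stands a 20.3 kcal/mol barrier above the minimum at the reactant end of the path, in electronic energy at ωB97M-V/def2-TZVP//B3LYP-D3(BJ)/def2-SVP in the gas phase.

How far has the change in bond order gone at that saddle point, across N7-C1 and O5-C1? At the transition state the two forming and breaking bonds stand, on average, at 47% of their change in bond order; under 40% counts as early and over 60% as late, so it is central; the per cent of the stretch measures something else, the place on the way.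

Then I return to N7-C1 and O5-C1 once more. 76% into the stretch of the path in which the bonds change, the electronic energy at B3LYP-D3(BJ)/def2-SVP in the gas phase stands at 7.3 kcal/mol below the minimum at the reactant end of the path; N7-C1 is 1.47 Å long (bond order 0.89), O5-C1 is 2.66 Å long (0.01).

At 76% of that stretch the path is not yet at its end: the energy there lies 12.2 kcal/mol above the minimum at the product end of the path. The step has a reaction energy of -19.5 kcal/mol between the minima at the two ends of the path, in electronic energy at B3LYP-D3(BJ)/def2-SVP in the gas phase.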